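Start with what the drawing shows. The starting molecule has a four-membered ring that holds three carbons and one oxygen, and one of those carbons is a carbonyl carbon. Drawn with its labels, the molecule is `CC(=O)c1ccc([C@H:2]2[CH2:4][C:9](=O)[O:7]2)cc1`. C2 carries the aryl ring, and that ring bears an acetyl group. C4 is a methylene between C2 and C9. C9 is the carbonyl carbon, and O7 links C9 back to C2.

What has to be known before any energy? Which bonds each path must cut. One path is the loss of carbon dioxide: `CC(=O)c1ccc([C@H:2]2[CH2:4][C:9](=O)[O:7]2)cc1>>CC(=O)c1ccc([CH:2]=[CH2:4])cc1.O=[C:9]=[O:7]`. Here C4-C9 breaks and C2-O7 breaks, C4-C2 rises to a double bond, and O7-C9 rises to a double bond. The other path is the loss of a ketene: `CC(=O)c1ccc([C@@H:2]2[CH2:4][C:9](=O)[O:7]2)cc1>>CC(=O)c1ccc([CH:2]=[O:7])cc1.O=[C:9]=[CH2:4]`. Here C4-C2 breaks and O7-C9 breaks, C4-C9 rises to a double bond, and C2-O7 rises to a double bond. Both paths cut two ring bonds and leave two molecules. The starting molecules drawn for the two paths are mirror images, and either enantiomer can take either path.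

Which way should such a ring split? The forecaster reasoned that carbon dioxide and a conjugated alkene would bring far more stabilization than an aldehyde and ketene. It expected that the transition states would feel this difference. It pictured positive character building on the benzylic carbon C2 with the aryl ring spreading it. It thought, mistakenly, that breaking C4-C2 on the ketene path would offer no good way to stabilize separated charge; in fact the aryl ring and O7 can stabilize positive charge on C2, and the C9 carbonyl can stabilize negative charge on C4. The forecaster expected that the loss of carbon dioxide path would have the lower barrier. It also guessed a size for the gap between the two barriers.

The level is ωB97M-V/def2-TZVP//B3LYP-D3(BJ)/def2-SVP in the gas phase and the energies are given in electronic energy, unless something else is named; a barrier is counted from the reactant at its lowest located minimum. The blind forecast that the loss of carbon dioxide path would have the lower barrier holds: the barrier in electronic energy above the reactant at its lowest located minimum at ωB97M-V/def2-TZVP//B3LYP-D3(BJ)/def2-SVP in the gas phase on the loss of carbon dioxide path, 40.3 kcal/mol, is lower than that on the loss of a ketene path, 56.2 kcal/mol. On the size of the gap, the blind forecast of 12.0 kcal/mol for the gap by which the loss of carbon dioxide path would lie below the other, both barriers taken in electronic energy above the reactant at its lowest located minimum at ωB97M-V/def2-TZVP//B3LYP-D3(BJ)/def2-SVP in the gas phase, came out 3.9 kcal/mol too small.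

A sceptic wants that gap stated on its own. In the calculation, the barrier in electronic energy above the reactant at its lowest located minimum at ωB97M-V/def2-TZVP//B3LYP-D3(BJ)/def2-SVP in the gas phase of the loss of a ketene path lies 15.9 kcal/mol above that of the loss of carbon dioxide path. The loss of carbon dioxide path is favoured over the loss of a ketene path, of the paths computed. A second reading comes with the geometry step, where the barrier in electronic energy above the reactant at its lowest located minimum at B3LYP-D3(BJ)/def2-SVP in the gas phase on the loss of carbon dioxide path, 33.3 kcal/mol, is lower than that on the loss of a ketene path, 49.3 kcal/mol.

Next come the end points of the two paths, the separate products on one side and the reactant on the other. The calculation finds that the reaction energy in electronic energy between the separate, relaxed molecules of the two sides at ωB97M-V/def2-TZVP//B3LYP-D3(BJ)/def2-SVP in the gas phase on the loss of carbon dioxide path, -9.9 kcal/mol, is lower than that on the loss of a ketene path, 28.7 kcal/mol.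

What has to be known now is what each bond has done by the time the saddle point is reached. By bond order is meant the Wiberg bond order in the IAO basis, by charge the IAO charge, at B3LYP-D3(BJ)/def2-SVP. Where on the path does each saddle point stand? The transition state is central in both paths. And the two breaking bonds of each path? C2-O7 has made 81% of its change in bond order at the transition state of the loss of carbon dioxide path; C4-C9 has made 34% of its change in bond order. At the transition state of the loss of carbon dioxide path, C2-O7 is further along than C4-C9. The ketene path gets the same question: C4-C2 has made 69% of its change in bond order at the transition state of the loss of a ketene path, and O7-C9 has made 48% of its change in bond order.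

Bond orders leave one thing open: what charge sits on each ring atom at the two transition states? Start with C2, the carbon that bears the aryl ring. There, the charge on C2 at the transition state of the loss of carbon dioxide path, 0.08 e, is more negative than that at the transition state of the loss of a ketene path, 0.22 e. Then the carbonyl end of the ring: the charge on O7 at the transition state of the loss of carbon dioxide path, -0.52 e, is more negative than that at the transition state of the loss of a ketene path, -0.39 e, and the charge on C9 at the transition state of the loss of carbon dioxide path, 0.56 e, is more positive than that at the transition state of the loss of a ketene path, 0.46 e. The methylene carbon remains: the charge on C4 at the transition state of the loss of a ketene path, -0.44 e, is more negative than that at the transition state of the loss of carbon dioxide path, -0.37 e.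

Does the charge on C4 at the transition state go with the barrier here?

In this pair the lower barrier in electronic energy above the reactant at its lowest located minimum at ωB97M-V/def2-TZVP//B3LYP-D3(BJ)/def2-SVP in the gas phase goes with the less negative charge on C4 at the transition state.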